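`C[C:3]#[N+:9][CH2-:8].N#CC[C:2]1=[CH:4]CCCC1`

In both reactions the group that varies sits on C2, an atom that gains a bond in the step. The cyanomethyl member, `C[C:3]#[N+:9][CH2-:8].N#CC[C:2]1=[CH:4]CCCC1>>C[C:3]1=[N:9][CH2:8][C@:2]2(CC#N)CCCC[C@H:4]12`, carries a methylene on C2, with the cyano group attached to that methylene. The nitro member, `C[C:3]#[N+:9][CH2-:8].O=[N+]([O-])[C:2]1=[CH:4]CCCC1>>C[C:3]1=[N:9][CH2:8][C@:2]2([N+](=O)[O-])CCCC[C@H:4]12`, has the nitrogen of its nitro group bonded to C2 itself. The neighbouring alkene carbon C4 bears one hydrogen in both, and the partner `[CH2-:8][N+:9]#[C:3]C` is the same. Two bonds form, C3-C4 and C8-C2, the C2-C4 double bond drops to a single bond, and the C3-N9 triple bond drops to a double bond. Each product holds a five-membered ring fused to a six-membered ring.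

The forecaster reasoned that the nitro group would be in full conjugation with the double bond and would pull electron density out of it. The forecaster reasoned that this pull would lower the empty orbital of the alkene. The forecaster judged the ylide partner to be electron-rich and expected it to respond strongly to how low that orbital lay. The forecaster argued that the saturated methylene of the cyanomethyl member would keep its cyano group out of conjugation with the double bond. That alkene was expected to stay essentially unactivated and to be a sluggish partner. The forecaster concluded that the nitro member would have the lower barrier by a clear margin.

What follows is electronic energy at ωB97M-V/def2-TZVP on geometries from B3LYP-D3(BJ)/def2-SVP in the gas phase, with each barrier counted from the separated molecules, wherever nothing else is named. The blind forecast that the nitro member would have the lower barrier holds: the barrier in electronic energy above the separated molecules at ωB97M-V/def2-TZVP//B3LYP-D3(BJ)/def2-SVP in the gas phase for the cyanomethyl member, 8.6 kcal/mol, is higher than that for the nitro member, 1.6 kcal/mol. On the size of the gap, the blind forecast of 6.0 kcal/mol for the gap by which the nitro member would lie below the other, both barriers taken in electronic energy above the separated molecules at ωB97M-V/def2-TZVP//B3LYP-D3(BJ)/def2-SVP in the gas phase, came out 1.0 kcal/mol too small, which counts as a hit. Stated from one member to the other, the barrier in electronic energy above the separated molecules at ωB97M-V/def2-TZVP//B3LYP-D3(BJ)/def2-SVP in the gas phase of the nitro member lies 7.0 kcal/mol below that of the cyanomethyl member. Beside this stands a second comparison: the barrier in electronic energy above the separated molecules at B3LYP-D3(BJ)/def2-SVP in the gas phase for the nitro member, -2.6 kcal/mol, is lower than that for the cyanomethyl member, 5.3 kcal/mol.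

The varied group stands on C2. The bond to ask about now is C8-C2. C8-C2 at the transition state of the cyanomethyl member, 2.51 Å, is shorter than that bond at the transition state of the nitro member, 2.79 Å. Bond orders are Wiberg bond orders in the IAO basis, at B3LYP-D3(BJ)/def2-SVP. For this same bond, the share of its change in bond order that C8-C2 has made at the transition state of the nitro member, 12%, is smaller than that at the transition state of the cyanomethyl member, 24%.

The other forming bond joins C3 to C4, the neighbour of the substituted carbon. C3-C4 at the transition state of the cyanomethyl member, 2.35 Å, is longer than that bond at the transition state of the nitro member, 2.24 Å. In terms of bond order, the share of its change in bond order that C3-C4 has made at the transition state of the cyanomethyl member, 26%, and that at the transition state of the nitro member, 29%, are about the same.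

Within each member, the two bonds can also be set against each other. C3-C4 and C8-C2 are about equally far along at the transition state of the cyanomethyl member, while C3-C4 is further along than C8-C2 at the transition state of the nitro member. As for the place of the saddle point on the path, the transition state is early in both members. At the far end of the step, the reaction energy in electronic energy between the separate, relaxed molecules of the two sides at ωB97M-V/def2-TZVP//B3LYP-D3(BJ)/def2-SVP in the gas phase for the cyanomethyl member, -76.8 kcal/mol, is higher than that for the nitro member, -77.9 kcal/mol.

Does the C3-C4 distance at the transition state go along with the barrier in this pair?

In this pair the lower barrier in electronic energy above the separated molecules at ωB97M-V/def2-TZVP//B3LYP-D3(BJ)/def2-SVP in the gas phase goes with the shorter C3-C4 distance at the transition state.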